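`Cl[C:5]#[N+:4][N-:9]c1ccccc1.CN(C)[C:6]#[N:7]`

Five atoms make up the ring in which the bonds change: C5, N4 and N9 from `ClC#[N+][N-]c1ccccc1`, and C6 and N7 from `CN(C)C#N`. Written out in full, with the reacting atoms numbered, the step is `Cl[C:5]#[N+:4][N-:9]c1ccccc1.CN(C)[C:6]#[N:7]>>CN(C)[c:6]1[n:9](-c2ccccc2)[n:4][c:5](Cl)[n:7]1`. The step drawn here, read from left to right, is a 1,3-dipolar cycloaddition of a nitrile imine to a nitrile.

Read the chain of three atoms atom by atom. C5 carries the chlorine and is drawn with a triple bond to N4. N4 carries the formal plus charge. N9 carries the formal minus charge and also holds the phenyl ring. The other partner is quicker to read: C6 carries the dimethylamino group and is drawn with a triple bond to N7.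

Two bonds form, C5-N7 and N9-C6. They tie the two ends of the chain to the two ends of the triple bond. The chlorine stays on C5, the phenyl ring stays on N9 and the dimethylamino group stays on C6. Nothing leaves: each atom of the two starting materials is still there in the product. The ring of the product has five members, three nitrogens and two carbons.

Anyone planning this reaction wants to know the height of the climb, where its top sits, and how the two new bonds share the work.

What follows is electronic energy at B3LYP-D3(BJ)/def2-SVP in the gas phase wherever nothing else is named, with each barrier counted from the complex of the two partners. The bond orders are of Wiberg's kind, in the IAO basis.

Where does the transition state lie? The transition state lies at 17% of the stretch of the path in which the bonds change.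

How high is that top? The climb there is a barrier in electronic energy above the complex of the two partners at B3LYP-D3(BJ)/def2-SVP in the gas phase that comes to 10.8 kcal/mol. Beside it stands a barrier in electronic energy above the complex of the two partners at ωB97M-V/def2-TZVP//B3LYP-D3(BJ)/def2-SVP in the gas phase that comes to 11.7 kcal/mol.

Now take the two pairs of atoms that must join: C5 with N7, and N9 with C6. At 17% of the stretch of the path in which the bonds change the electronic energy at B3LYP-D3(BJ)/def2-SVP in the gas phase is 10.8 kcal/mol above the complex of the two partners, with C5-N7 at 2.00 Å (bond order 0.33), N9-C6 at 2.69 Å (0.08).

Which of the two pairs has come further at the transition state? C5-N7 is further along than N9-C6 at the transition state.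

How far have the bond changes come there? Judged by how far the bond changes have come at the transition state, 16% on average (under 40% early, over 60% late), the transition state is early; the per cent of the stretch says where it lies on the way, which is another measure.

Do C5-N7 and N9-C6 change together or one after the other? Along the path C5-N7 changes before N9-C6. Along the way, C5-N7 reaches half of its change at 29% of the stretch of the path in which the bonds change, and N9-C6 reaches half of its change at 74% of that stretch. The path runs in two stages through a single transition state, with no minimum between them.

The pair to watch now is N9 and C6. At 74% of the stretch of the path in which the bonds change the electronic energy at B3LYP-D3(BJ)/def2-SVP in the gas phase is 26.3 kcal/mol below the complex of the two partners, with C5-N7 at 1.37 Å (bond order 1.17), N9-C6 at 1.98 Å (0.60). The point at 74% of that stretch is not the path's end: its energy stands 50.5 kcal/mol above the minimum at the product end of the path. The calculation gives a reaction energy in electronic energy between the minima at the two ends of the path at B3LYP-D3(BJ)/def2-SVP in the gas phase that comes to -76.8 kcal/mol.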